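The ketene `CS[CH:8]=[C:9]=O` carries a methylthio group on C8, and C8 is double bonded to C9, which bears the ketene oxygen. The carbonyl compound `CC(C)[CH:5]=[O:6]` carries an isopropyl group on C5, and C5 is double bonded to O6. The whole step is drawn as `CS[CH:8]=[C:9]=O.CC(C)[CH:5]=[O:6]>>CS[C@@H:8]1[C:9](=O)[O:6][C@H:5]1C(C)C`.

The step drawn here, read from left to right, is a [2+2] cycloaddition of a ketene with a carbonyl compound to a beta-lactone.

Which bonds change? The new bonds are C8-C5 and C9-O6. C8-C9 drops to a single bond, and C5-O6 drops to a single bond. The product holds a four-membered ring.

How high should the barrier be, and how much energy should the step release? The forecaster reasoned that uncatalysed additions of this kind would be slow at room temperature and would need heat. The methylthio group on C8 was expected to feed electron density into the ketene terminus. The forecaster thought that this donor would pull the barrier towards the lower side of its range. For the energy of the step, the forecaster argued that trading two pi bonds for two new sigma bonds would be strongly favourable. It expected the four-membered lactone ring and the stabilisation lost by the ketene to take back part of that gain. The forecaster concluded that the step should be clearly favourable, though by no large margin.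

What does the calculation say about the climb? To begin with, energies are given in electronic energy at ωB97M-V/def2-TZVP//B3LYP-D3(BJ)/def2-SVP in the gas phase, unless something else is named, and a barrier is counted from the separated molecules. The calculation arrives at a 21.2 kcal/mol barrier in electronic energy above the separated molecules at ωB97M-V/def2-TZVP//B3LYP-D3(BJ)/def2-SVP in the gas phase. The blind forecast of 31.0 kcal/mol for the barrier in electronic energy above the separated molecules at ωB97M-V/def2-TZVP//B3LYP-D3(BJ)/def2-SVP in the gas phase was 9.8 kcal/mol too high.

What does the zero-point term do to that number? Next comes a 22.7 kcal/mol barrier in electronic energy with zero-point energy above the separated molecules at ωB97M-V/def2-TZVP//B3LYP-D3(BJ)/def2-SVP in the gas phase.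

For this step the heat term stands at a 22.1 kcal/mol barrier in enthalpy above the separated molecules at ωB97M-V/def2-TZVP//B3LYP-D3(BJ)/def2-SVP in the gas phase. The enthalpy of activation is the heat content of the saddle point measured from that of the starting molecules. Going from electronic energy to enthalpy at B3LYP-D3(BJ)/def2-SVP in the gas phase moves the barrier, counted from the separated molecules, by 0.9 kcal/mol, which counts as about the same.

Free energy is the next question. Here the step shows a 35.3 kcal/mol barrier in free energy (harmonic, 1 atm) above the separated molecules at ωB97M-V/def2-TZVP//B3LYP-D3(BJ)/def2-SVP in the gas phase. The treatment of the low modes comes next, and that choice leaves a 36.1 kcal/mol barrier in free energy (low modes after Grimme, 1 atm) above the separated molecules at ωB97M-V/def2-TZVP//B3LYP-D3(BJ)/def2-SVP in the gas phase. The standard state is the last choice. It yields a 33.4 kcal/mol barrier in free energy (harmonic, 1 M) above the separated molecules at ωB97M-V/def2-TZVP//B3LYP-D3(BJ)/def2-SVP in the gas phase. With both choices made, the step shows a 34.3 kcal/mol barrier in free energy (low modes after Grimme, 1 M) above the separated molecules at ωB97M-V/def2-TZVP//B3LYP-D3(BJ)/def2-SVP in the gas phase.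

What do other levels of theory make of the same geometries? The barrier in electronic energy above the separated molecules in the gas phase, always with the saddle point and the minima on both sides as optimised at B3LYP-D3(BJ)/def2-SVP, comes to 15.0 kcal/mol at B3LYP-D3(BJ)/def2-SVP, 18.9 kcal/mol at M06-2X/6-31G(d), 21.6 kcal/mol at M06-2X/def2-TZVP, 19.5 kcal/mol at ωB97X-D/def2-SVP and 21.2 kcal/mol at ωB97M-V/def2-TZVP. Set against B3LYP-D3(BJ)/def2-SVP, M06-2X/6-31G(d)//B3LYP-D3(BJ)/def2-SVP raises the barrier, counted from the separated molecules, by 3.9 kcal/mol, both in electronic energy in the gas phase. Likewise, set against B3LYP-D3(BJ)/def2-SVP, M06-2X/def2-TZVP//B3LYP-D3(BJ)/def2-SVP raises the barrier, counted from the separated molecules, by 6.5 kcal/mol, both in electronic energy in the gas phase. In the same way, set against B3LYP-D3(BJ)/def2-SVP, ωB97X-D/def2-SVP//B3LYP-D3(BJ)/def2-SVP raises the barrier, counted from the separated molecules, by 4.4 kcal/mol, both in electronic energy in the gas phase.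

Where does the step lead? It closes with a reaction energy of -33.0 kcal/mol in electronic energy between the separate, relaxed molecules of the two sides at ωB97M-V/def2-TZVP//B3LYP-D3(BJ)/def2-SVP in the gas phase. The blind forecast of -26.0 kcal/mol for the reaction energy in electronic energy between the separate, relaxed molecules of the two sides at ωB97M-V/def2-TZVP//B3LYP-D3(BJ)/def2-SVP in the gas phase was 7.0 kcal/mol too high. A second count gives a reaction energy of -27.4 kcal/mol in electronic energy between the minima at the two ends of the path at ωB97M-V/def2-TZVP//B3LYP-D3(BJ)/def2-SVP in the gas phase. The same count also comes out as a reaction energy of -24.9 kcal/mol in electronic energy between the minima at the two ends of the path at B3LYP-D3(BJ)/def2-SVP in the gas phase.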